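How high is the barrier for `C[C:7](=[O:8])[C@H:6](C1OCCO1)[SiH:4](C)C>>C/[C:7]([O:8][SiH:4](C)C)=[CH:6]\C1OCCO1`, and what does its transition state look like?

The forecaster pictured silicon briefly bound to both C6 and O8 in one cyclic arrangement. As drawn, from left to right, this step is a 1,3-shift of a silyl group from carbon to oxygen.

Now read the drawing with me, atom by atom. On the left, Si4 carries a hydrogen and two methyl groups and is attached to C6. C6 also bears a hydrogen and a five-membered ring with two oxygen atoms in it, and its remaining neighbour is C7. C7 holds a methyl group and the carbonyl oxygen O8. On the right, Si4 is attached to O8, and C6 and C7 are joined by a double bond. So Si4-O8 forms and Si4-C6 breaks, while C6-C7 gains double-bond character and C7-O8 drops to a single bond.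

The forecaster reasoned that these events would be coupled. It thought silicon would put up with the cyclic arrangement far better than carbon would. It also reasoned that a reasonably strong carbon-silicon bond would have to break, and that the arrangement itself would cost energy. The barrier was expected to carry those two costs. The forecaster judged that the two partial bonds should be developed to a like degree. It expected Si4-C6 to be stretched beyond its normal length, and it expected Si4-O8 to remain longer than in the product. Such a saddle point would be central.

Now for the calculation, and the energy comes first. What follows is electronic energy at ωB97X-D/def2-SVP on geometries from B3LYP-D3(BJ)/def2-SVP in the gas phase wherever nothing else is named, with each barrier counted from the minimum at the reactant end of the path. Between the two structures stands a -2.3 kcal/mol reaction energy in electronic energy between the minima at the two ends of the path at ωB97X-D/def2-SVP//B3LYP-D3(BJ)/def2-SVP in the gas phase. For the climb itself, the calculation reports a barrier in electronic energy above the minimum at the reactant end of the path at ωB97X-D/def2-SVP//B3LYP-D3(BJ)/def2-SVP in the gas phase that comes to 31.7 kcal/mol. The blind forecast of 33.0 kcal/mol for the barrier in electronic energy above the minimum at the reactant end of the path at ωB97X-D/def2-SVP//B3LYP-D3(BJ)/def2-SVP in the gas phase lies 1.3 kcal/mol over the calculated value and counts as a hit.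

What lies between the two ends of the path? The path has a single stage.

Next comes the geometry, and we take the bond that has to break. The optimised structures give an Si4-C6 distance of 1.93 Å at the reactant end of the path and an Si4-C6 distance of 2.27 Å at the transition state. The forecast of 2.35 Å for Si4-C6 is 0.08 Å longer than the calculated value and counts as a hit.

Now the bond that has to form. Here the path offers an Si4-O8 distance of 1.70 Å at the product end of the path and an Si4-O8 distance of 1.96 Å at the transition state. The forecast of 2.05 Å for Si4-O8 is 0.09 Å longer than the calculated value and counts as a hit.

Two further measures help us, charges and bond orders. Bond orders are Wiberg bond orders in the IAO basis and charges are IAO charges, at B3LYP-D3(BJ)/def2-SVP. On silicon the computed values are 0.97 e on Si4 at the reactant end of the path and 1.05 e on Si4 at the transition state. The oxygen shows -0.42 e on O8 at the reactant end of the path and -0.47 e on O8 at the transition state. The carbon that silicon leaves shows -0.43 e on C6 at the reactant end of the path and -0.41 e on C6 at the transition state.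

Now the bonds at the saddle point. The two bonds around silicon carry a bond order of 0.44 for Si4-O8 and a bond order of 0.37 for Si4-C6. The two bonds of the chain between C6 and O8 carry a bond order of 1.29 for C6-C7 and a bond order of 1.42 for C7-O8.

How far has each change come? Si4-O8 has made 57% of its change in bond order, and Si4-C6 has made 54% of its change in bond order. The two forming and breaking bonds have made 55% of their change in bond order on average. As to the look of the transition state, the blind forecast that the transition state would be central holds: the saddle point is central.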